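The groups on and next to the reacting atoms can be read from the drawing: `[CH3:5][OH:9].FC(F)[C:3](C1OCCO1)=[O:2]>>[CH2:5]=[O:9].FC(F)[C@H:3](C1OCCO1)[OH:2]`.

The step drawn here, read from left to right, is an uncatalysed transfer of two hydrogens from an alcohol to a carbonyl group.

What does the alcohol bring to the reacting atoms? The alcohol is methanol, `[CH3:5][OH:9]`. Its carbon C5 bears three hydrogens, among them H5, and is bonded to O9, which bears H9.

What does the carbonyl partner bring? The ketone `[O:2]=[C:3](C(F)F)C1OCCO1` has C3 double-bonded to O2. C3 carries two carbon substituents. One is a difluoromethyl group, whose carbon bears two fluorines and a hydrogen. The other is a five-membered dioxolane ring, joined to C3 through the ring carbon that stands between the two ring oxygens and bears a hydrogen.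

Which bonds change? H5-C5 and O9-H9 break. H5-C3 and H9-O2 form. C3-O2 drops to a single bond, and C5-O9 rises to a double bond.

What is new on the right? One product is formaldehyde, `[CH2:5]=[O:9]`. The other is the alcohol `[OH:2][C@H:3](C(F)F)C1OCCO1`, in which O2 now bears the former H9, and C3 now bears the former H5 and is a stereocentre.

The two barriers are taken from the separated molecules; one level serves throughout, B3LYP-D3(BJ)/def2-SVP in the gas phase, for geometries and harmonic frequencies too; in this class two molecules meet at the saddle point.

To the electronic barrier is added the change in zero-point energy, the energy that a molecule's vibrations keep even at absolute zero.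

In electronic energy the barrier is 13.3 kcal/mol, with zero-point energy 10.8 kcal/mol: this step's correction comes to -2.5 kcal/mol.

131 steps of the class are counted: their median correction is -2.4 kcal/mol, and four of five run from -2.9 kcal/mol to -2.0 kcal/mol; this step's correction lies inside that range.

The rule to carry over: electronic barrier less 2.4 kcal/mol gives the barrier with zero-point energy, within 0.5 kcal/mol for at least four in five counted steps.

What the median correction gives here, 10.9 kcal/mol, misses the computed 10.8 kcal/mol by 0.1 kcal/mol: inside the margin. With the geometries unchanged, a better level, ωB97M-V/def2-TZVP, gives this step an electronic barrier of 23.3 kcal/mol.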